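Which bonds have to be made and broken in `C1CCC([C@@H:1]([CH:2]=[CH2:4])[S:6][C:7]#[N:9])C1>>C1CCC(/[CH:1]=[CH:2]/[CH2:4][N:9]=[C:7]=[S:6])C1`? N9-C4 forms and S6-C1 breaks.

As drawn, from left to right, this step is a [3,3]-sigmatropic rearrangement of an allylic cyanate or thiocyanate to an isocyanate or isothiocyanate.

What is each molecule? On the left stands an allylic thiocyanate: S6 is bonded to C1 and to C7, and C7 is joined to N9 by a triple bond. On the right stands an allylic isothiocyanate: N9 is bonded to C4 and to C7, and C7 is joined to S6, which gives two adjacent double bonds at C7.

Which other bonds differ between the two drawings? In the allyl part, C2-C4 drops to a single bond and C1-C2 rises to a double bond. In the other part, C7-S6 rises to a double bond and N9-C7 drops to a double bond.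

What sits at the reacting atoms? On the left, C1 is a stereocentre bearing one hydrogen and a cyclopentane ring, C2 bears one hydrogen, and C4 is a methylene end. On the right, C1 is a stereocentre no longer, and the new double bond C1-C2 is drawn trans, with the cyclopentane ring on C1 and C4 on C2.

Which ring do the reacting atoms form? At the transition state, C1, C2, C4, N9, C7 and S6 make a ring of six atoms.

Reaction energies are differences between the reactant and the product, each at its lowest located minimum; the two levels differ in how the energy is computed, not in the structures: the geometries are those of B3LYP-D3(BJ)/def2-SVP; the comparison is of electronic energies in the gas phase.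

This step's reaction energy reads -12.3 kcal/mol at B3LYP-D3(BJ)/def2-SVP and -4.4 kcal/mol at ωB97M-V/def2-TZVP; the shift is +7.9 kcal/mol.

Over 378 counted steps of this class, the shift has its median at +5.6 kcal/mol; +2.3 kcal/mol to +8.8 kcal/mol holds eight of ten; this step is among those counted and lies inside that span.

Given a further step of the class, add 5.6 kcal/mol to its reaction energy at B3LYP-D3(BJ)/def2-SVP to estimate the one at ωB97M-V/def2-TZVP, give or take 3.3 kcal/mol (how far that span reaches from its median); the margin tells how well the one level can stand in for the other in this class, not how accurate either is.

Worked on this step, -12.3 kcal/mol plus 5.6 kcal/mol makes -6.7 kcal/mol; the value computed at ωB97M-V/def2-TZVP is -4.4 kcal/mol; the difference, 2.3 kcal/mol, is inside the margin.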